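What does "the barrier" of this step mean, and which numbers can it stand for? In `C/[C:4]([CH3:2])=[CH:3]/[CH:7]=[N:9]/c1ccccc1Cl>>C[C:4](=[CH2:2])/[CH:3]=[CH:7]\[NH:9]c1ccccc1Cl`, C4 bears two methyl groups, one of which is C2 with its hydrogen H2, and C4 is double-bonded to C3. C3 is joined to C7, C7 is double-bonded to N9, and N9 carries a chlorophenyl ring with the chlorine ortho. H2-N9 forms and H2-C2 breaks. C2-C4 rises to a double bond, C3-C7 rises to a double bond, C4-C3 drops to a single bond and C7-N9 drops to a single bond.

The step drawn here, read from left to right, is a [1,5] sigmatropic shift of hydrogen from a methyl group, cis to the imine carbon and facing the lone pair of nitrogen, to the nitrogen of a 1-azadiene, giving a dienamine.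

From the structures one would expect a carbon-hydrogen bond to have to stretch before the new bond was well formed. The forecaster reasoned that nitrogen would accept hydrogen better than carbon. The forecaster mistook the methyl carbon, which is in fact allylic, for an unactivated donor, and it reasoned that this would keep the barrier up. The forecaster reasoned that an imine should be more stable than its enamine tautomer. It expected the trade of a trisubstituted alkene for a less substituted one to add to that cost. It thought diene conjugation and nitrogen lone-pair donation would offset part of this. The forecaster concluded that the step would be uphill.

The setting, unless another is named: electronic energy, ωB97M-V/def2-TZVP//B3LYP-D3(BJ)/def2-SVP, the gas phase, with a barrier measured from the reactant at its lowest located minimum. The calculation gives a 29.2 kcal/mol barrier in electronic energy above the reactant at its lowest located minimum at ωB97M-V/def2-TZVP//B3LYP-D3(BJ)/def2-SVP in the gas phase. The blind forecast of 34.0 kcal/mol for the barrier in electronic energy above the reactant at its lowest located minimum at ωB97M-V/def2-TZVP//B3LYP-D3(BJ)/def2-SVP in the gas phase proved 4.8 kcal/mol too high.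

Zero-point energy is the vibrational energy that a molecule retains even in its lowest state. With that term the step has a 26.4 kcal/mol barrier in electronic energy with zero-point energy above the reactant at its lowest located minimum at ωB97M-V/def2-TZVP//B3LYP-D3(BJ)/def2-SVP in the gas phase. Enthalpy gives a 25.8 kcal/mol barrier in enthalpy above the reactant at its lowest located minimum at ωB97M-V/def2-TZVP//B3LYP-D3(BJ)/def2-SVP in the gas phase. Free energy brings a 27.1 kcal/mol barrier in free energy (harmonic, 1 atm) above the reactant at its lowest located minimum at ωB97M-V/def2-TZVP//B3LYP-D3(BJ)/def2-SVP in the gas phase. The treatment of the low modes gives a 26.9 kcal/mol barrier in free energy (low modes after Grimme, 1 atm) above the reactant at its lowest located minimum at ωB97M-V/def2-TZVP//B3LYP-D3(BJ)/def2-SVP in the gas phase. At the other standard state the step has a 27.1 kcal/mol barrier in free energy (harmonic, 1 M) above the reactant at its lowest located minimum at ωB97M-V/def2-TZVP//B3LYP-D3(BJ)/def2-SVP in the gas phase. With both changes it has a 26.9 kcal/mol barrier in free energy (low modes after Grimme, 1 M) above the reactant at its lowest located minimum at ωB97M-V/def2-TZVP//B3LYP-D3(BJ)/def2-SVP in the gas phase.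

As for the level of theory, one set of structures, the saddle point and the minima on both sides as optimised at B3LYP-D3(BJ)/def2-SVP, gives a barrier in electronic energy above the reactant at its lowest located minimum in the gas phase of 25.3 kcal/mol at B3LYP-D3(BJ)/def2-SVP, 30.4 kcal/mol at B3LYP/6-31G(d), 27.0 kcal/mol at B3LYP-D3(BJ)/def2-TZVP, 28.4 kcal/mol at M06-2X/6-311+G(d,p) and 29.2 kcal/mol at ωB97M-V/def2-TZVP. Set against the geometry's own level, going from B3LYP-D3(BJ)/def2-SVP to B3LYP-D3(BJ)/def2-TZVP//B3LYP-D3(BJ)/def2-SVP, in electronic energy in the gas phase, raises the barrier, counted from the reactant at its lowest located minimum, by 1.7 kcal/mol. In the same way, going from B3LYP-D3(BJ)/def2-SVP to M06-2X/6-311+G(d,p)//B3LYP-D3(BJ)/def2-SVP, in electronic energy in the gas phase, raises the barrier, counted from the reactant at its lowest located minimum, by 3.1 kcal/mol. Likewise, going from B3LYP-D3(BJ)/def2-SVP to B3LYP/6-31G(d)//B3LYP-D3(BJ)/def2-SVP, in electronic energy in the gas phase, raises the barrier, counted from the reactant at its lowest located minimum, by 5.1 kcal/mol.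

Solvent comes last, and at B3LYP-D3(BJ)/def2-SVP, in electronic energy, a conductor-like polarizable continuum model of acetonitrile in place of the gas phase moves the barrier, counted from the reactant at its lowest located minimum, by 0.6 kcal/mol: the two values count as about the same. For the same solvent, at B3LYP-D3(BJ)/def2-SVP, in electronic energy, the SMD (solvation model based on density) continuum model of acetonitrile in place of the gas phase moves the barrier, counted from the reactant at its lowest located minimum, by 0.5 kcal/mol: the two values count as about the same. Turning to the second solvent, at B3LYP-D3(BJ)/def2-SVP, in electronic energy, a conductor-like polarizable continuum model of toluene in place of the gas phase moves the barrier, counted from the reactant at its lowest located minimum, by 0.3 kcal/mol: the two values count as about the same. With the other model of that solvent, at B3LYP-D3(BJ)/def2-SVP, in electronic energy, the SMD (solvation model based on density) continuum model of toluene in place of the gas phase moves the barrier, counted from the reactant at its lowest located minimum, by 0.2 kcal/mol: the two values count as about the same.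

The step leads to the dienamine. The path shows a reaction energy that comes to -0.1 kcal/mol in electronic energy between the minima at the two ends of the path at B3LYP-D3(BJ)/def2-SVP in the gas phase. It also has a reaction energy that comes to 1.3 kcal/mol in electronic energy between the minima at the two ends of the path at ωB97M-V/def2-TZVP//B3LYP-D3(BJ)/def2-SVP in the gas phase. The calculation adds a reaction energy that comes to 1.8 kcal/mol in electronic energy between the reactant and the product, each at its lowest located minimum at ωB97M-V/def2-TZVP//B3LYP-D3(BJ)/def2-SVP in the gas phase. The blind forecast of 7.0 kcal/mol for the reaction energy in electronic energy between the reactant and the product, each at its lowest located minimum at ωB97M-V/def2-TZVP//B3LYP-D3(BJ)/def2-SVP in the gas phase proved 5.2 kcal/mol too high.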